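Let us start with what is drawn on the board. The reactant is `C=C(OC/C=C/COC)N(C)C`, with labels `COC/[CH:6]=[CH:1]/[CH2:4][O:7][C:9](N(C)C)=[CH2:2]`. C9 carries the dimethylamino group and is joined to the terminal methylene C2 and to O7. O7 is joined to the methylene C4, C4 to C1, and C1 to C6. A methoxymethyl group sits on C6. The product is `COC[C@H:6]([CH2:2][C:9](N(C)C)=[O:7])[CH:1]=[CH2:4]`. Reading one drawing against the other, C2-C6 forms and O7-C4 breaks. C9-O7 rises to a double bond, and so does C4-C1. C2-C9 drops to a single bond, and so does C1-C6. The reacting atoms make a ring of six at the transition state, and its shape is a chair.

How high is the climb, judged from the drawings alone? The forecaster reasoned that the lone pair of the dimethylamino group would push electron density onto C2 and make it a strong nucleophile toward C6. It reasoned that the same group would steady positive character building at C9 as O7-C4 loosens. The forecaster concluded that the barrier should therefore lie under that of a plain allyl vinyl ether. The methoxymethyl group was thought to be too remote to change much, but calling it remote was a mistake, since it sits directly on C6, one end of the forming bond. For the reaction energy the forecaster argued that a strong amide carbonyl would replace a carbon-oxygen single bond and a carbon-carbon double bond. It expected the move of the alkene to a terminal position to cost a little, and it expected a clearly downhill step.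

Now we need a convention: unless something else is named, an energy here is an electronic energy at ωB97M-V/def2-TZVP on geometries from B3LYP-D3(BJ)/def2-SVP in the gas phase, and a barrier is counted from the reactant at its lowest located minimum. For this saddle point the calculation gives a barrier in electronic energy above the reactant at its lowest located minimum at ωB97M-V/def2-TZVP//B3LYP-D3(BJ)/def2-SVP in the gas phase that comes to 25.1 kcal/mol. The blind forecast of 24.0 kcal/mol for the barrier in electronic energy above the reactant at its lowest located minimum at ωB97M-V/def2-TZVP//B3LYP-D3(BJ)/def2-SVP in the gas phase lies 1.1 kcal/mol under the calculated value and counts as a hit. On the energy of the whole step: the blind forecast of -22.0 kcal/mol for the reaction energy in electronic energy between the separate, relaxed molecules of the two sides at ωB97M-V/def2-TZVP//B3LYP-D3(BJ)/def2-SVP in the gas phase lies 12.2 kcal/mol over the calculated value.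

That was one way to quote the climb, and we walk through the other kinds of energy in turn. With vibrations in the picture, going from electronic energy to electronic energy with zero-point energy at B3LYP-D3(BJ)/def2-SVP in the gas phase moves the barrier, counted from the reactant at its lowest located minimum, by 1.0 kcal/mol, which counts as about the same. One kind further, going from electronic energy to enthalpy at B3LYP-D3(BJ)/def2-SVP in the gas phase lowers the barrier, counted from the reactant at its lowest located minimum, by 1.4 kcal/mol. Then entropy enters, and we find a barrier in free energy (harmonic, 1 atm) above the reactant at its lowest located minimum at ωB97M-V/def2-TZVP//B3LYP-D3(BJ)/def2-SVP in the gas phase that comes to 25.4 kcal/mol. The treatment of low modes after Grimme gives each vibration an entropy between that of a harmonic oscillator and that of a free rotor, nearer to the rotor the softer the vibration is, while zero-point energy and enthalpy stay harmonic. With that treatment we write down a barrier in free energy (low modes after Grimme, 1 atm) above the reactant at its lowest located minimum at ωB97M-V/def2-TZVP//B3LYP-D3(BJ)/def2-SVP in the gas phase that comes to 24.9 kcal/mol. Changing the standard state as well leaves us with a barrier in free energy (low modes after Grimme, 1 M) above the reactant at its lowest located minimum at ωB97M-V/def2-TZVP//B3LYP-D3(BJ)/def2-SVP in the gas phase that comes to 24.9 kcal/mol.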